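What could the forecaster see, and what could it not? It had the structures of the two partners, the bonds that change, the level, the medium and the question asked. It had no number from the calculation.

The step as drawn is `C(n1nc(C(O)=O)cc1C)c1c2n[c:6](sc2cc(Cl)c1)[C:1](C)=[CH2:2].C[CH:9]C>>n1c(C(O)=O)cc(n1Cc1c2c(cc(c1)Cl)s[c:6](n2)[C:1](C)[CH2:2][CH:9](C)C)C`. As drawn, the step is an addition of a carbon radical at the methylene end of a vinyl arene.

Which atoms take part? C2 is the methylene carbon of the substrate, and C9 is the radical centre of the isopropyl radical. C1 bears a methyl group and is bonded to C6, a ring carbon between sulfur and nitrogen in the five-membered ring. C2-C9 forms and C2-C1 falls to a single bond. The product has its radical centre at C1.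

What would a reader of these structures expect? The forecaster reasoned that the new tertiary radical would be delocalised into the ring. It expected a strongly exothermic step with an early transition state and a long forming bond. The forecaster argued that the isopropyl radical should be nucleophilic and that the ring should accept charge, which should bring the barrier down. The forecaster judged that the methyl group on C1 would offset this slightly. It reasoned that attraction between the radical and the ring system would be partly lost at the reactive geometry, and that this would raise the barrier. The forecaster concluded with one figure for the barrier and one for the length of C2-C9 in the transition structure.

Where do the energies come from? The origin of structures and energies is OrbMol v2, a neural network potential. Numbers mean gas-phase electronic energy, counted from the two partners' complex.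

How far apart do the two sides lie? This step carries a -33.3 kcal/mol reaction energy, between the minima at either end.

How high does the barrier lie? The addition faces a 4.6 kcal/mol barrier. The blind forecast of 6.0 kcal/mol for the barrier lay 1.4 kcal/mol too high. The barrier starts from one arrangement and conformer of the partners, and a lower one is not ruled out.

What do the bonds around C1 look like? The former double bond shows a C2-C1 separation of 1.33 Å at the reactant end, C2-C1 at 1.35 Å at the saddle point and C2-C1 at 1.49 Å at the path's end. The link into the ring shows a C1-C6 distance of 1.47 Å at the path's start, C1-C6 at 1.46 Å at the transition state and C1-C6 at 1.40 Å at the path's product end.

And how long is the forming bond? The calculated structures show C2-C9 measuring 1.54 Å at the product end of the path and C2-C9 at 2.40 Å at the saddle. The guess of 2.32 Å for C2-C9 was 0.08 Å too short. The potential approximates ωB97M-V/def2-TZVPD.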